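`COC(=O)C[N+:7](=[CH2:3])[O-:9].CO[C:1](C)=[CH2:2]>>COC(=O)C[N:7]1[CH2:3][C@:1](C)(OC)[CH2:2][O:9]1`

`COC(=O)C[N+:7](=[CH2:3])[O-:9].C[C:1](CO)=[CH2:2]>>COC(=O)C[N:7]1[CH2:3][C@@:1](C)(CO)[CH2:2][O:9]1`

Read from left to right, both reactions drawn here are of one class: each is a 1,3-dipolar cycloaddition of a nitrone to an alkene.

Both reactions start from the same nitrone, in which N7 is double-bonded to the methylene carbon C3 and single-bonded to O9, with the formal positive charge on N7 and the formal negative charge on O9. N7 also carries a methylene group that bears a methyl ester. The alkene in each member has a terminal methylene carbon, C2, double-bonded to C1, and C1 bears a methyl group. In the methoxy member and the hydroxymethyl member alike, the new bonds are C3-C1 and O9-C2. C3-N7 drops to a single bond, C1-C2 drops to a single bond, and no bond is drawn as broken. The one group that is changed sits directly on C1, an atom of the new bond C3-C1: the methoxy member has a methoxy group there, attached through its oxygen, and the hydroxymethyl member has a hydroxymethyl group, attached through its carbon. Each product is a saturated ring of five atoms, N7, C3, C1, C2 and O9, with no formal charges. In that ring, N7 bears the ester side chain, and C1 is a stereocentre bearing the methyl group and the changed group.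

Electronic energy and the gas phase apply to every barrier here; no structure is optimised anew for either level: the geometries are those of B3LYP-D3(BJ)/def2-SVP; both members' barriers are counted from the separated molecules; two barriers that lie 1.0 kcal/mol or less apart count as too close to call. Each member's transition state is the endo one; the exo paths are not compared here. Endo and exo go by the alkene's methyl group here, and not by the group that is varied. The barriers at B3LYP-D3(BJ)/def2-SVP are 15.5 kcal/mol for the methoxy member and 8.9 kcal/mol for the hydroxymethyl member; the gap is 6.6 kcal/mol, and the lower barrier is the hydroxymethyl member's. At B3LYP-D3(BJ)/def2-TZVP the barrier is 20.9 kcal/mol for the methoxy member and 14.8 kcal/mol for the hydroxymethyl member; between the two lies a gap of 6.1 kcal/mol, the hydroxymethyl member being the lower. Between B3LYP-D3(BJ)/def2-SVP and B3LYP-D3(BJ)/def2-TZVP the two barriers move by +5.4 kcal/mol (the methoxy member) and +5.9 kcal/mol (the hydroxymethyl member); the hydroxymethyl member's barrier less the methoxy member's makes a gap of -6.6 kcal/mol before the change and of -6.1 kcal/mol after, a move of 0.5 kcal/mol. Over 436 counted pairs, made of 554 reactions of this class, a single barrier moves by a median of 5.5 kcal/mol, the gap of a pair by a median of 0.5 kcal/mol, signs left aside; eight of ten gaps stay within 1.0 kcal/mol; where the gap is called at B3LYP-D3(BJ)/def2-SVP, in 321 pairs, the order holds at B3LYP-D3(BJ)/def2-TZVP in 289, turns in 2 and is too close to call in 30; the class's count takes in this pair too. As for a further pair of this class, what the gap is at B3LYP-D3(BJ)/def2-SVP serves as the estimate at B3LYP-D3(BJ)/def2-TZVP, and eight of ten stay within 1.0 kcal/mol of that; against a gap's 0.5 kcal/mol, a barrier's own median move is 5.5 kcal/mol: twice as much or more; none of these numbers says how accurate either level is. With 0.5 kcal/mol, the move of this pair's gap lies within the allowance of 1.0 kcal/mol; and the order stands: the lower barrier is the hydroxymethyl member's at B3LYP-D3(BJ)/def2-SVP and at B3LYP-D3(BJ)/def2-TZVP.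

How often such an estimate holds was counted on some computed cases of the class; for further cases it may hold less often.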